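Let us put the two reactants on the board, `C/[CH:4]=[CH:8]\C` and `[H]/N=[C:3](/C)[O:6]O`, and beside them the product `[H]/N=[C:3](\C)[CH:4](C)[CH:8](C)[O:6]O`. The forecaster thought at once of an alkene that slips into a sigma bond. In the drawn structures C3-C4 forms, O6-C8 forms, C3-O6 breaks, and the four reacting atoms make a ring of four atoms at the transition state.

We retell the reasoning before we look at any number. The forecaster reasoned that trading one sigma bond and one pi bond around four centres gives poor orbital overlap, so that the barrier should be high. It reasoned that neither partner would help much. The alkene was thought to be unactivated, and the forecaster judged the imidate carbon to be only a moderate electrophile. The forecaster argued that the imine nitrogen could steady positive character at C3 as the carbon-oxygen bond stretches, which should take something off the barrier of a purely non-polar exchange. The forecaster pictured its number inside the range that it assumed for four-centre insertions of this kind.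

On geometry, the forecaster expected the pi bond to attack C3, so that the new carbon-carbon bond should be short at the saddle point. It reasoned that the hydroperoxy group would leave as a partly anionic group, so that the bond from C3 to O6 should be clearly stretched. With one forming bond advanced, the breaking bond stretched and the second forming bond long, the forecaster concluded that the transition state would be central.

The RGD1 data set reports no path followed from this saddle point at a DFT level; it assigned the saddle point to this reaction with a trained classifier. The saddle point and the energies are the set's: electronic energies at B3LYP-D3/TZVP in the gas phase, each side as the set optimised it, each molecule on its own. Ours, at B3LYP-D3(BJ)/def2-SVP on the set's geometries, are the bond orders (Wiberg, IAO basis) and the IAO charges.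

We begin with the carbon-carbon contact. The optimised saddle point has a C3-C4 distance of 1.97 Å at the transition state. On this length, the forecast of 1.75 Å for C3-C4 is 0.22 Å shorter than the calculated value. Next to it on the ring stands the bond that breaks, and the geometry shows a C3-O6 distance of 1.73 Å. The forecast of 1.95 Å for C3-O6 is 0.22 Å longer than the calculated value. The fourth side of the ring is the new carbon-oxygen contact: C3-O6 at the transition state, 1.73 Å, is shorter than O6-C8, 1.91 Å.

Lengths of different kinds of bond are awkward to set side by side, and we turn to the bond orders. We find a C3-C4 bond order of 0.49 at the transition state, a C3-O6 bond order of 0.52 and an O6-C8 bond order of 0.40. The alkene bond itself keeps a C8-C4 bond order of 1.30. As shares of each bond's change: C3-C4 has made 50% of its change in bond order, and C3-O6 has made 48% of its change in bond order. For the oxygen end, O6-C8 has made 43% of its change in bond order. Over the ring, the three forming and breaking bonds have made 47% of their change in bond order on average, with a synchronicity of 0.96 at the transition state. Where does that place the saddle point between the two sides? The blind forecast that the transition state would be central holds: this is a central transition state.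

Now the energies. From reactants to product we have a -13.5 kcal/mol reaction energy. The way back has a 71.5 kcal/mol reverse barrier above the product. In the forward direction the calculation gives a barrier above the separate reactants that comes to 58.0 kcal/mol. As for the height, the blind forecast of 68.0 kcal/mol for the barrier lies 10.0 kcal/mol over the calculated value.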